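`C(c1[c:5]([O-:2])c(n2c(C(OCC2)(C)C)n1)=O)(=O)NCc1ccc(cc1)F.C(=C)[CH2:3][Br:1]`

The bonds to watch are O2-C3 and C3-Br1, in this reaction as drawn: `C(c1[c:5]([O-:2])c(n2c(C(OCC2)(C)C)n1)=O)(=O)NCc1ccc(cc1)F.C(=C)[CH2:3][Br:1]>>CC1(C)c2nc(C(=O)NCc3ccc(cc3)F)[c:5](c(n2CCO1)=O)[O:2][CH2:3]C=C.[Br-:1]`. O2-C3 forms and C3-Br1 breaks. In the substrate, O2 sits on the ring carbon C5 and bears the negative charge. In the allyl bromide, C3 is the methylene carbon that carries Br1. In the products, O2 carries the allyl group and Br1 is bromide. In kind, the step is a halide displacement at carbon by an aryloxide.

One saddle point can carry several correct barriers, and I want to know which one I am reading. How high is the barrier for this step? What becomes of that figure when the kind of energy changes? And what becomes of it when the count begins somewhere else?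

To put figures on these questions, counting starts at the isolated molecules, with gas-phase electronic energy, unless noted. The neural network potential OrbMol v2 gave the energies and structures. The saddle point here comes with a barrier of 2.4 kcal/mol, in electronic energy, above the isolated molecules. The path started from a single starting conformer.

Next comes the kind of energy. The treatment of low modes after Grimme gives each vibration an entropy between that of a harmonic oscillator and that of a free rotor, closer to the rotor the softer the vibration, while zero-point energy and enthalpy stay harmonic. With that treatment in place, the barrier measured from the separate molecules rises by 14.2 kcal/mol as free energy (Grimme's treatment of low modes, at 298 K and 1 atm) is used instead of electronic energy. The free-energy figure for the step is a barrier of 16.6 kcal/mol, in free energy, above the separated molecules.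

Where does the count begin? The two partners can be taken apart, or as the pair they form on the reactant side. The electronic barrier is 13.0 kcal/mol higher from the two partners' complex than from the isolated molecules. The figure on that second zero is a barrier of 15.4 kcal/mol, in electronic energy, above the two partners' complex. The free-energy version of that count comes to a barrier of 16.3 kcal/mol, in free energy, above the partners' complex. The potential mimics ωB97M-V/def2-TZVPD.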